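The reactant `N[C:9](N)=[N:4][CH2:5][NH2:8]` has a carbon, C9, that carries two amino groups and is doubly bonded to N4. N4 is singly bonded to the methylene carbon C5, and C5 holds the amino nitrogen N8. So N8 stands three bonds from C9, with C5 and N4 between them.

What has to change to reach `N[C:9](N)([N:4]=[CH2:5])[NH2:8]`? There C9 bears three amino groups and a single bond to N4, while N4 is doubly bonded to C5. The amino group has moved from one carbon to the other: C9-N8 forms and C5-N8 breaks. In the drawn structures C9-N4 drops to a single bond, and C5-N4 rises to a double bond. No hydrogen changes its place.

Which shape does the saddle point take? The four reacting atoms C9, N4, C5 and N8 form a ring of four atoms at the transition state.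

How high is the barrier of such a shift, and how does the number depend on the level at which it is evaluated? A convention is needed before any energy: barriers are counted from the minimum at the reactant end of the path; unless something else is named they are given in electronic energy, in the gas phase, at B3LYP-D3(BJ)/def2-SVP. The saddle point and the minima on both sides were optimised at that level, and every other level is a single point on those geometries.

For the geometry's own level the computed result is a 70.3 kcal/mol barrier in electronic energy above the minimum at the reactant end of the path at B3LYP-D3(BJ)/def2-SVP in the gas phase. The product end of the path lies at a 16.3 kcal/mol reaction energy in electronic energy between the minima at the two ends of the path at B3LYP-D3(BJ)/def2-SVP in the gas phase.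

What is found with the same basis set when the dispersion term is left away? The single points yield a 71.0 kcal/mol barrier in electronic energy above the minimum at the reactant end of the path at B3LYP/def2-SVP//B3LYP-D3(BJ)/def2-SVP in the gas phase. As for the difference, going from B3LYP-D3(BJ)/def2-SVP to B3LYP/def2-SVP//B3LYP-D3(BJ)/def2-SVP, in electronic energy in the gas phase, moves the barrier, counted from the minimum at the reactant end of the path, by 0.7 kcal/mol, which counts as about the same. The accompanying value is a 16.9 kcal/mol reaction energy in electronic energy between the minima at the two ends of the path at B3LYP/def2-SVP//B3LYP-D3(BJ)/def2-SVP in the gas phase.

Next in line are the two levels with the other basis set. One of them comes out with a 69.2 kcal/mol barrier in electronic energy above the minimum at the reactant end of the path at M06-2X/def2-TZVP//B3LYP-D3(BJ)/def2-SVP in the gas phase, beside a 14.7 kcal/mol reaction energy in electronic energy between the minima at the two ends of the path at M06-2X/def2-TZVP//B3LYP-D3(BJ)/def2-SVP in the gas phase. Against the starting level, going from B3LYP-D3(BJ)/def2-SVP to M06-2X/def2-TZVP//B3LYP-D3(BJ)/def2-SVP, in electronic energy in the gas phase, lowers the barrier, counted from the minimum at the reactant end of the path, by 1.1 kcal/mol.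

What does the remaining level say? Here the calculation finds a 67.1 kcal/mol barrier in electronic energy above the minimum at the reactant end of the path at ωB97M-V/def2-TZVP//B3LYP-D3(BJ)/def2-SVP in the gas phase, along with a 13.7 kcal/mol reaction energy in electronic energy between the minima at the two ends of the path at ωB97M-V/def2-TZVP//B3LYP-D3(BJ)/def2-SVP in the gas phase. Going from B3LYP-D3(BJ)/def2-SVP to ωB97M-V/def2-TZVP//B3LYP-D3(BJ)/def2-SVP, in electronic energy in the gas phase, lowers the barrier, counted from the minimum at the reactant end of the path, by 3.2 kcal/mol.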